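Good, let us start at the reactant end of the path, with every bond as it is drawn. Here is the reaction: `N[CH2:3][CH:7](O)[C:8](N)(O)[OH:6]>>N[CH2:3][C:8](N)(O)[CH:7](O)[OH:6]`. Read the left side with me. You have a chain of three carbons. C3 is a methylene carbon with an amino group. C7 is its neighbour and carries one hydroxyl group. C8 carries an amino group and two hydroxyl groups, and the oxygen of one of those is O6. Now read the right side. C3 is bonded to C8, and O6 is bonded to C7. So C3 and O6 have swapped carbons: C8 now holds C3, its amino group and one hydroxyl group, and C7 holds two hydroxyl groups.

Four bonds change in this step. C8-C3 forms. C7-O6 forms. C7-C3 breaks. C8-O6 breaks. In the transition state the reacting atoms C3, C7, C8 and O6 form a ring of four atoms.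

For the walk along the path, energies are given in electronic energy at B3LYP-D3(BJ)/def2-SVP in the gas phase, unless something else is named, and a barrier is counted from the minimum at the reactant end of the path. Charges are IAO charges and bond orders are Wiberg bond orders in the IAO basis. Keep two matters open as we go: where the transition state lies, and how the four bonds share out their change.

Begin with the two bonds that must break, C7-C3 and C8-O6, and with the two that must form, C8-C3 and C7-O6. Along the calculated path, at 3% of the stretch of the path in which the bonds change the electronic energy at B3LYP-D3(BJ)/def2-SVP in the gas phase is 22.9 kcal/mol above the minimum at the reactant end of the path, with C8-C3 at 2.56 Å (bond order 0.00), C7-O6 at 2.36 Å (0.02), C7-C3 at 1.55 Å (0.96), C8-O6 at 1.72 Å (0.74).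

Now turn to the top of the climb. Where does the transition state lie? The transition state comes at 50% of the stretch of the path in which the bonds change. How far have the four bonds come at that point? The four forming and breaking bonds have made 51% of their change in bond order at the transition state, on average: by that measure (under 40% early, over 60% late) it is central; where it lies on the way, in per cent of the stretch, is another measure.

Now read O6 through C7-O6 and C8-O6, and C3 through C8-C3 and C7-C3. For these four bonds, at 50% of the stretch of the path in which the bonds change the electronic energy at B3LYP-D3(BJ)/def2-SVP in the gas phase is 92.0 kcal/mol above the minimum at the reactant end of the path, with C8-C3 at 2.47 Å (bond order 0.15), C7-O6 at 1.92 Å (0.38), C7-C3 at 2.23 Å (0.35), C8-O6 at 2.24 Å (0.13). The point at 50% of that stretch is not the path's end: its energy stands 91.8 kcal/mol above the minimum at the product end of the path. The step carries a 0.2 kcal/mol reaction energy in electronic energy between the minima at the two ends of the path at B3LYP-D3(BJ)/def2-SVP in the gas phase.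

How high is the barrier? You are looking at a barrier of 92.0 kcal/mol in electronic energy above the minimum at the reactant end of the path at B3LYP-D3(BJ)/def2-SVP in the gas phase. Right beside it stands a barrier of 99.6 kcal/mol in electronic energy above the minimum at the reactant end of the path at ωB97M-V/def2-TZVP//B3LYP-D3(BJ)/def2-SVP in the gas phase.

Which bond has come furthest at the transition state? At the transition state, C8-O6 is further along than C7-C3, and C8-O6 is further along than C7-O6 at the transition state. And where does C8-C3 stand against the two other bonds? At the transition state, C8-C3 is less advanced than C7-O6, and at the transition state, C8-C3 is less advanced than C7-C3.

Do the four bonds change together or one after the other? Along the path C8-O6 changes before C8-C3, and along the path C8-O6 changes before C7-O6. Along the path C8-C3 lags behind C7-C3. Take the two bonds at O6: C8-O6 reaches half of its change at 26% of the stretch of the path in which the bonds change, and C7-O6 reaches half of its change at 55% of that stretch. Take the two bonds at C3: C7-C3 reaches half of its change at 44% of that stretch, and C8-C3 reaches half of its change at 68% of that stretch. The path runs in one stage.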